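`COc1ccc(/[CH:7]=[CH:6]/[O:3][CH2:2][C:8]#[CH:9])cc1>>COc1ccc([C@H:7]([CH:9]=[C:8]=[CH2:2])[CH:6]=[O:3])cc1`

`c1ccc(O/[CH:7]=[CH:6]/[O:3][CH2:2][C:8]#[CH:9])cc1>>c1ccc(O[C@@H:7]([CH:9]=[C:8]=[CH2:2])[CH:6]=[O:3])cc1`

Read from left to right, both reactions drawn here are of one class: each is a propargyl Claisen-type [3,3]-sigmatropic rearrangement to an allene.

Same in both: a vinyl propargyl ether core. O3 links the methylene carbon C2 to the vinyl carbon C6, C6 is double-bonded to C7, and C2 carries the terminal alkyne C8 and C9. Those six atoms, C7, C6, O3, C2, C8 and C9, are the reacting atoms in both the 4-methoxyphenyl member and the phenoxy member, and at the transition state they form a ring. Bond changes, identical for both: C7-C9 forms and O3-C2 breaks. C6-O3 rises to a double bond, C7-C6 drops to a single bond, C2-C8 rises to a double bond, and C8-C9 drops to a double bond. The one change between members is the group on C7, an atom of the new bond. The 4-methoxyphenyl member has a benzene ring joined to C7 through a ring carbon, with a methoxy group at the para position. The phenoxy member has an oxygen on C7, and that oxygen carries a phenyl ring. Products: in each, C7 holds its group, a hydrogen, the aldehyde carbon C6 and the allene end C9; the allene runs C9, C8, C2, with C2 as a terminal methylene.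

Either member's barrier starts from the reactant at its lowest located minimum; the numbers compared are barriers at B3LYP-D3(BJ)/def2-SVP in the gas phase; two barriers that lie 1.0 kcal/mol or less apart count as too close to call; one set of geometries, from B3LYP-D3(BJ)/def2-SVP, serves both kinds of energy, and the harmonic frequencies come from there too; a free energy here means 298.15 K and an ideal gas at 1 atm for every molecule.

In electronic energy, the 4-methoxyphenyl member has a barrier of 26.2 kcal/mol and the phenoxy member one of 24.0 kcal/mol; between the two lies a gap of 2.2 kcal/mol, the phenoxy member being the lower.

In free energy one finds a barrier of 25.5 kcal/mol for the 4-methoxyphenyl member and of 23.1 kcal/mol for the phenoxy member; between the two lies a gap of 2.4 kcal/mol, the phenoxy member being the lower.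

Between electronic energy and free energy the two barriers move by -0.7 kcal/mol (the 4-methoxyphenyl member) and -0.9 kcal/mol (the phenoxy member): the gap (the phenoxy member's barrier less the 4-methoxyphenyl member's) goes from -2.2 kcal/mol to -2.4 kcal/mol and so moves by 0.2 kcal/mol.

Taking the counted pairs of the class together, 79 pairs of 54 reactions, a single barrier moves by a median of 1.0 kcal/mol, the gap of a pair by a median of 0.5 kcal/mol, signs left aside; eight of ten gaps keep within 1.0 kcal/mol; of the 64 pairs whose gap is called in electronic energy, the order is kept in free energy by 62, turned round by none and too close to call for 2; the count holds this pair too.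

Turning to a further pair of the class, what the gap is in electronic energy serves as the estimate in free energy, and 1.0 kcal/mol is what eight of ten keep within; the barriers themselves move at least twice as far: 1.0 kcal/mol in the median against 0.5 kcal/mol; these numbers leave aside how near the harmonic treatment comes to the truth.

This pair's own move of the gap, 0.2 kcal/mol, lies within the 1.0 kcal/mol of eight in ten; and the order stands: the lower barrier is the phenoxy member's in electronic energy and in free energy.

How often such an estimate holds was counted on some computed cases of the class; for further cases it may hold less often.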